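`C[C:9](C)=[S+:8][O-:4].Fc1cccc([C:5]#[CH:6])c1`

Five atoms, C9, S8, O4, C5 and C6, make up the ring in which the bonds change in `C[C:9](C)=[S+:8][O-:4].Fc1cccc([C:5]#[CH:6])c1>>C[C:9]1(C)[S:8][O:4][C:5](c2cccc(F)c2)=[CH:6]1`. As drawn, from left to right, this step is a 1,3-dipolar cycloaddition of a sulfine (a thiocarbonyl oxide) to an alkyne. C9 carries two methyl groups, C5 carries the fluorophenyl ring, and C6 carries a hydrogen. Two bonds form: C9-C6 and O4-C5. C9-S8 drops to a single bond, and the triple bond C6-C5 becomes the double bond of the new ring. One saddle point lies on this path, yet its barrier can be quoted as several numbers. Which kind of energy is meant, and from which starting point is the count made? How far apart do the resulting values lie?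

The setting, unless another is named: electronic energy, ωB97M-V/def2-TZVP//B3LYP-D3(BJ)/def2-SVP, the gas phase, with a barrier measured from the separated molecules. The saddle point of this step presents a barrier that comes to 23.6 kcal/mol above the separated molecules, in electronic energy at ωB97M-V/def2-TZVP//B3LYP-D3(BJ)/def2-SVP in the gas phase. The first correction on the ladder of energies brings a barrier that comes to 24.3 kcal/mol above the separated molecules, in electronic energy with zero-point energy at ωB97M-V/def2-TZVP//B3LYP-D3(BJ)/def2-SVP in the gas phase. The next rung brings a barrier that comes to 23.9 kcal/mol above the separated molecules, in enthalpy at ωB97M-V/def2-TZVP//B3LYP-D3(BJ)/def2-SVP in the gas phase. The calculation then reaches a barrier that comes to 36.4 kcal/mol above the separated molecules, in free energy (harmonic, 1 atm) at ωB97M-V/def2-TZVP//B3LYP-D3(BJ)/def2-SVP in the gas phase. The treatment of low modes after Grimme places the entropy of each vibration between that of a harmonic oscillator and that of a free rotor, closer to the rotor the softer the vibration, while zero-point energy and enthalpy stay harmonic. This treatment yields a barrier that comes to 37.8 kcal/mol above the separated molecules, in free energy (low modes after Grimme, 1 atm) at ωB97M-V/def2-TZVP//B3LYP-D3(BJ)/def2-SVP in the gas phase. The standard state is the remaining choice. With the harmonic treatment, it leads to a barrier that comes to 34.5 kcal/mol above the separated molecules, in free energy (harmonic, 1 M) at ωB97M-V/def2-TZVP//B3LYP-D3(BJ)/def2-SVP in the gas phase. With the low modes after Grimme, the result is a barrier that comes to 35.9 kcal/mol above the separated molecules, in free energy (low modes after Grimme, 1 M) at ωB97M-V/def2-TZVP//B3LYP-D3(BJ)/def2-SVP in the gas phase.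

The starting point can also be moved, since the two partners form a complex at the reactant end of the path. The same saddle point then presents a barrier that comes to 30.1 kcal/mol above the complex of the two partners, in electronic energy at ωB97M-V/def2-TZVP//B3LYP-D3(BJ)/def2-SVP in the gas phase. The free-energy counterpart is a barrier that comes to 31.5 kcal/mol above the complex of the two partners, in free energy (harmonic, 1 M) at ωB97M-V/def2-TZVP//B3LYP-D3(BJ)/def2-SVP in the gas phase. At the smaller basis, counted from the complex of the two partners the barrier in electronic energy at B3LYP-D3(BJ)/def2-SVP in the gas phase is 9.3 kcal/mol higher than counted from the separated molecules. One caution: in a basis of this size each partner borrows the other's basis functions once the two are close, which lowers the complex and the transition state by a few kcal/mol against the separated molecules (basis-set superposition).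

The path ends at the closed ring `C[C:9]1(C)[CH:6]=[C:5](c2cccc(F)c2)[O:4][S:8]1`, which holds C9-C6 and O4-C5 as new bonds. The calculation finds a -50.8 kcal/mol reaction energy between the minima at the two ends of the path, in electronic energy at B3LYP-D3(BJ)/def2-SVP in the gas phase. The step has a -42.3 kcal/mol reaction energy between the minima at the two ends of the path, in electronic energy at ωB97M-V/def2-TZVP//B3LYP-D3(BJ)/def2-SVP in the gas phase.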